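The 4-acetylphenyl member: `[CH2:6]=[O+:8][O-:2].CC(=O)c1ccc([CH:3]=[CH2:5])cc1>>CC(=O)c1ccc([C@@H:3]2[O:2][O:8][CH2:6][CH2:5]2)cc1`. The cyclopropyl member: `[CH2:6]=[O+:8][O-:2].C1CC1[CH:3]=[CH2:5]>>C1CC1[C@H:3]1[O:2][O:8][CH2:6][CH2:5]1`. Taken from left to right as drawn, the one reaction is a 1,3-dipolar cycloaddition of a carbonyl oxide to an alkene and so is the other.

One group is changed between the two structures: the 4-acetylphenyl member has a 4-acetylphenyl group where the cyclopropyl member has a cyclopropyl group. On the left-hand side of each reaction stand two molecules. One is the same in both members, a three-atom chain in which the methylene carbon C6 is double-bonded to the positively charged O8, which is singly bonded to the negatively charged O2. The other is an alkene, with the terminal methylene carbon C5 double-bonded to C3. The right-hand side of each reaction is one uncharged molecule, a five-membered ring that holds two neighbouring oxygen atoms. Two bonds form in both members: C6-C5 forms and O2-C3 forms. C6-O8 drops to a single bond, and C5-C3 drops to a single bond. The formal charges on O8 and O2 are gone. The changed group sits on C3, an atom whose bonds change, on both sides of each reaction. In the 4-acetylphenyl member a carbon of the benzene ring is bonded to C3, and the acetyl group stands para to that carbon, further off from C3. In the cyclopropyl member one carbon of the cyclopropyl group is bonded to C3.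

The four reaction energies are electronic energies, computed at B3LYP-D3(BJ)/def2-SVP; reaction energies are ranked with their signs, the more negative being the lower, and not ranked at 1.0 kcal/mol or less apart; the same structures, those optimised in the gas phase, are used in both media; for both members the reaction energy is taken between the separate, relaxed molecules of the two sides, right-hand side less left-hand side. The 4-acetylphenyl member has a reaction energy of -65.9 kcal/mol in the gas phase, the cyclopropyl member one of -69.2 kcal/mol; the cyclopropyl member's reaction energy is the lower of the two, by 3.3 kcal/mol. For the reaction energy in a conductor-like polarizable continuum model of acetonitrile the calculation returns -61.1 kcal/mol for the 4-acetylphenyl member and -64.1 kcal/mol for the cyclopropyl member; the difference comes to 3.0 kcal/mol, and the lower value belongs to the cyclopropyl member. The difference, the cyclopropyl member's reaction energy less the 4-acetylphenyl member's, is what a formal exchange would cost or give: the cyclopropyl member's reaction forwards together with the 4-acetylphenyl member's backwards. As the medium changes, the 4-acetylphenyl member's reaction energy shifts by +4.8 kcal/mol, the cyclopropyl member's by +5.1 kcal/mol; that takes the difference from -3.3 kcal/mol to -3.0 kcal/mol: a change of 0.3 kcal/mol. In this class, where 196 pairs of 175 reactions are counted, a reaction energy shifts by 4.6 kcal/mol in the median, a difference by 0.6 kcal/mol (sizes only); eight in ten differences change by 1.1 kcal/mol at most; of 136 pairs with a lower member in the gas phase, that member is still the lower in the conductor-like model of acetonitrile in 127, the other one in none, and the call is too close in 9; this pair was itself counted. In the case of one more pair from this class, no correction is applied: the difference in the gas phase is taken over in the conductor-like model of acetonitrile, and eight times out of ten that misses by 1.1 kcal/mol or less; of the 136 ranked pairs the ranking survives in 127; single reaction energies are shifted at least twice as much, 4.6 kcal/mol against 0.6 kcal/mol in the median; agreement between the two settings is counted; the accuracy of the continuum model is a separate matter. For this pair the rule is off by 0.3 kcal/mol, a miss within the 1.1 kcal/mol that covers eight pairs in ten; and the cyclopropyl member keeps the lower reaction energy from the gas phase to the conductor-like model of acetonitrile.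

How often such an estimate holds was counted on some computed cases of the class; for further cases it may hold less often.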